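Start with the groups around the reacting atoms in `[H]/N=[C:2](/C)[NH:3][CH:4]=[O:6]`. C2 is an amidine-type carbon: it carries a methyl group, a double bond to an imine nitrogen that bears one hydrogen, and a single bond to N3. N3 has one hydrogen of its own and is joined on its other side to C4, the formyl carbon. C4 bears one hydrogen and the double bond to O6. The chain from C2 runs through N3 and C4 to O6, so the oxygen stands three bonds away from the carbon that it ends up on.

In the product `[H]/N=[C:2](/C)[O:6]/[CH:4]=[N:3]/[H]` the methyl-bearing carbon has changed partners. C2-O6 forms and N3-C2 breaks. N3-C4 rises to a double bond, and C4-O6 drops to a single bond. The imine group on C2 and the methyl group are drawn the same on both sides. In plain words, the acetimidoyl group moves from the nitrogen of a formamide to its oxygen and leaves an imidate-type ester.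

C2, N3, C4 and O6 are the only atoms involved, and at the saddle point the reacting atoms form a ring of four atoms. The saddle point and the minima on both sides of it were optimised at B3LYP-D3(BJ)/def2-SVP; each of the other levels is a single point on those geometries.

How high is the climb for such a shift? How does the number move when the level is changed? For all energies that come now, barriers are counted from the minimum at the reactant end of the path; unless something else is named they are given in electronic energy, in the gas phase, at B3LYP-D3(BJ)/def2-SVP.

For the shift of C2 from N3 to O6, the calculation finds a 50.3 kcal/mol barrier in electronic energy above the minimum at the reactant end of the path at B3LYP-D3(BJ)/def2-SVP in the gas phase. With the dispersion term left out, the same climb comes out as a 50.6 kcal/mol barrier in electronic energy above the minimum at the reactant end of the path at B3LYP/def2-SVP//B3LYP-D3(BJ)/def2-SVP in the gas phase. Next in line stands a 51.1 kcal/mol barrier in electronic energy above the minimum at the reactant end of the path at M06-2X/def2-TZVP//B3LYP-D3(BJ)/def2-SVP in the gas phase. The fourth level returns a 49.0 kcal/mol barrier in electronic energy above the minimum at the reactant end of the path at ωB97M-V/def2-TZVP//B3LYP-D3(BJ)/def2-SVP in the gas phase.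

Where does the product lie against the starting material? At the geometry's own level the step has a reaction energy in electronic energy between the minima at the two ends of the path at B3LYP-D3(BJ)/def2-SVP in the gas phase that comes to 19.2 kcal/mol. The second level yields a reaction energy in electronic energy between the minima at the two ends of the path at B3LYP/def2-SVP//B3LYP-D3(BJ)/def2-SVP in the gas phase that comes to 18.8 kcal/mol. Then there is a reaction energy in electronic energy between the minima at the two ends of the path at M06-2X/def2-TZVP//B3LYP-D3(BJ)/def2-SVP in the gas phase that comes to 15.7 kcal/mol. For the fourth level the computed value is a reaction energy in electronic energy between the minima at the two ends of the path at ωB97M-V/def2-TZVP//B3LYP-D3(BJ)/def2-SVP in the gas phase that comes to 16.1 kcal/mol.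

Now the shifts of the barrier against the geometry's own level, in the same order. As for dispersion, at B3LYP-D3(BJ)/def2-SVP, in electronic energy, the D3(BJ) dispersion term moves the barrier, counted from the minimum at the reactant end of the path, by 0.2 kcal/mol, which counts as about the same. In electronic energy in the gas phase, the change from B3LYP-D3(BJ)/def2-SVP to M06-2X/def2-TZVP//B3LYP-D3(BJ)/def2-SVP moves the barrier, counted from the minimum at the reactant end of the path, by 0.8 kcal/mol, which counts as about the same. In electronic energy in the gas phase, the change from B3LYP-D3(BJ)/def2-SVP to ωB97M-V/def2-TZVP//B3LYP-D3(BJ)/def2-SVP lowers the barrier, counted from the minimum at the reactant end of the path, by 1.3 kcal/mol.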